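Faced with `O=[N+]([O-])c1cccc([C:6]#[N+:1][O-:4])c1.[CH:8]#[CH:2]>>O=[N+]([O-])c1cccc(-[c:6]2[n:1][o:4][cH:2][cH:8]2)c1`, the forecaster reasoned that the unsubstituted alkyne would bring no electronic activation to the step. As drawn, from left to right, this step is a 1,3-dipolar cycloaddition of a nitrile oxide to an alkyne. Partner A is `O=[N+]([O-])c1cccc([C:6]#[N+:1][O-:4])c1`, which bears N1, O4 and C6, and partner B is `[CH:8]#[CH:2]`, which bears C2 and C8.

Read off the drawing, C6 is joined to the benzene ring of partner A, and the nitro group stands meta to it on that ring. C6 is triple-bonded to N1, which bears a formal positive charge, and N1 is bonded to O4, which bears a formal negative one. In partner B, C2 and C8 are joined by a triple bond, and each bears one hydrogen. The two bonds that form are C6-C8 and O4-C2, and on the product side they close a ring of five atoms: C6, N1, O4, C2 and C8. The benzene ring and the nitro group are drawn alike on both sides.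

The forecaster thought the nitro group would lower the frontier orbitals of the dipole. It reasoned that this should slightly favour interaction with the occupied orbital of the alkyne, but it expected the effect to be small with so plain a partner. The forecaster concluded that the nitro group might take a small amount off the barrier. The forecaster reasoned that the larger orbital coefficient on C6 would make C6-C8 the shorter of the two forming bonds at the transition state. It expected O4-C2 to stay the longer one. It thought that an electron-poor dipole and an unactivated alkyne should keep the difference between them moderate. The forecaster assumed forming distances typical of such additions for both bonds. It reasoned that the strongly exothermic ring closure would place the transition state early, with both new bonds still long and the alkyne only slightly bent.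

In the calculation, the path has a single stage, and its saddle point has a single imaginary frequency of 427i cm-1. The motion over the saddle point involves both new bonds: C6-C8 makes up 68% of the stretching of the two forming bonds in the imaginary mode, and O4-C2 makes up 32% of the stretching of the two forming bonds in the imaginary mode.

The distances across the two gaps are the next question. The optimised structure has a C6-C8 distance of 2.23 Å at the transition state, and the forecast of 2.18 Å for C6-C8 proved 0.05 Å too short, which counts as a hit. Across the other gap, the structure shows an O4-C2 distance of 2.36 Å; the forecast of 2.32 Å for O4-C2 proved 0.04 Å too short, which counts as a hit. The finished ring has a C6-C8 distance of 1.43 Å at the product end of the path and an O4-C2 distance of 1.34 Å.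

How far have the bonds come at the saddle point? Charges are IAO charges and bond orders are Wiberg bond orders in the IAO basis, at B3LYP-D3(BJ)/def2-SVP. The two new contacts show C6-C8 with a bond order of 0.26 at the transition state and O4-C2 with a bond order of 0.20. The bonds already present in the partners show N1-O4 with a bond order of 1.45, C6-N1 with a bond order of 2.07 and C8-C2 with a bond order of 2.69. C6-C8 has made 22% of its change in bond order, and O4-C2 has made 16% of its change in bond order. On average the two forming bonds stand at 19% of their change in bond order, and the blind forecast that the transition state would be early holds: this is an early transition state.

Turning to the charges, O4 shows -0.35 e on O4 at the reactant end of the path and -0.29 e on O4 at the transition state. C6 shows -0.01 e on C6 at the reactant end of the path and 0.03 e on C6 at the transition state. The partners as wholes carry a net charge of -0.01 e on partner A at the transition state and a net charge of 0.01 e on partner B at the transition state. On the frontier orbitals of the separate partners, the gap from the HOMO of partner B to the LUMO of partner A at B3LYP-D3(BJ)/def2-SVP, 5.0 eV, is smaller than the gap from the HOMO of partner A to the LUMO of partner B at B3LYP-D3(BJ)/def2-SVP, 8.0 eV.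

The energies remain. Here the level is ωB97M-V/def2-TZVP//B3LYP-D3(BJ)/def2-SVP in the gas phase, energies are told in electronic energy and a barrier is measured from the separated molecules, save where something else is named. Reaching the geometry of the saddle point costs each partner distortion, and the electronic distortion energy of partner A at B3LYP-D3(BJ)/def2-SVP in the gas phase, 16.4 kcal/mol, is larger than that of partner B, 4.6 kcal/mol. The 16.4 kcal/mol of electronic energy to distort partner A, the 4.6 kcal/mol of electronic energy to distort partner B and the electronic interaction energy of -11.2 kcal/mol between them add up to the barrier of 9.8 kcal/mol in electronic energy above the separated molecules at B3LYP-D3(BJ)/def2-SVP in the gas phase. Across the whole step the calculation has a reaction energy that comes to -87.3 kcal/mol between the separate, relaxed molecules of the two sides, in electronic energy at ωB97M-V/def2-TZVP//B3LYP-D3(BJ)/def2-SVP in the gas phase. The step itself faces a barrier that comes to 14.0 kcal/mol above the separated molecules, in electronic energy at ωB97M-V/def2-TZVP//B3LYP-D3(BJ)/def2-SVP in the gas phase. The blind forecast of 12.5 kcal/mol for the barrier in electronic energy above the separated molecules at ωB97M-V/def2-TZVP//B3LYP-D3(BJ)/def2-SVP in the gas phase proved 1.5 kcal/mol too low, which counts as a hit.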